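`CC(C)[C:1]1=[C:7](Cl)[C:9](=[O:3])[C:2](=[O:5])[O:8]1>>CC(C)[C:1]([C:7](Cl)=[C:9]=[O:3])=[O:8].[C-:2]#[O+:5]`

`CC(=O)O[C:1]1=[C:7](Cl)[C:9](=[O:3])[C:2](=[O:5])[O:8]1>>CC(=O)O[C:1]([C:7](Cl)=[C:9]=[O:3])=[O:8].[C-:2]#[O+:5]`

The two reactions drawn here belong to one class: read from left to right, each is a loss of carbon monoxide from a furan-2,3-dione to an alpha-oxoketene.

The single change between the two structures is the group on C1: an isopropyl group in the isopropyl member, and in the acetoxy member an acetoxy group, bound to C1 through its single-bonded oxygen. The rest of the two reactants is alike. Each is a ring of five atoms, four carbons and one oxygen. C1 carries a double bond to C7, and C7 bears a chlorine atom. C9 and C2 are adjacent carbonyl carbons, C9 holding O3 and C2 holding O5, and C2 is bonded to the ring oxygen O8, which is bonded in turn to C1. In both members two bonds break, O8-C2 and C2-C9, and no new bond between separate atoms forms. The ring opens, and C2 leaves with O5 as carbon monoxide. O8-C1 rises to a double bond, C9-C7 rises to a double bond, C2-O5 rises to a triple bond, and C7-C1 drops to a single bond. The changed group stands on C1, an end of neither breaking bond and next to O8, which is an end of O8-C2. The organic product keeps that group on the carbonyl carbon C1, which is joined to the ketene unit of C7, C9 and O3, with the chlorine still on C7.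

No lower barrier is named where the two lie within 1.0 kcal/mol; one set of geometries, from B3LYP-D3(BJ)/def2-SVP, serves both levels; for either member a barrier is the height above the reactant at its lowest located minimum; every barrier below is an electronic energy in the gas phase.

At B3LYP-D3(BJ)/def2-SVP the barrier is 30.7 kcal/mol for the isopropyl member and 22.8 kcal/mol for the acetoxy member; between the two lies a gap of 7.9 kcal/mol, the acetoxy member being the lower.

At ωB97M-V/def2-TZVP one finds a barrier of 31.0 kcal/mol for the isopropyl member and of 22.4 kcal/mol for the acetoxy member; between the two lies a gap of 8.6 kcal/mol, the acetoxy member being the lower.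

From B3LYP-D3(BJ)/def2-SVP to ωB97M-V/def2-TZVP the isopropyl member's barrier moves by +0.3 kcal/mol and the acetoxy member's by -0.4 kcal/mol; with its sign, as the acetoxy member's barrier less the isopropyl member's, the gap reads -7.9 kcal/mol and then -8.6 kcal/mol: a move of 0.7 kcal/mol.

Over 345 counted pairs, made of 238 reactions of this class, the same change of level moves a barrier by 0.7 kcal/mol in the median and a pair's gap by 0.5 kcal/mol, sizes without sign; eight of ten gaps move by 1.9 kcal/mol or less; the order that is called at B3LYP-D3(BJ)/def2-SVP, in 196 pairs, stands at ωB97M-V/def2-TZVP in 171, is turned round in 2 and is too close to call in 23; the count holds this pair too.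

When a further pair of the class is taken up, the gap at ωB97M-V/def2-TZVP is usually found within 1.9 kcal/mol of the gap at B3LYP-D3(BJ)/def2-SVP; against a gap's 0.5 kcal/mol, a barrier's own median move is 0.7 kcal/mol: more, but not twice as much; these numbers leave aside how near either level comes to the truth.

Worked on this pair: a move of 0.7 kcal/mol, within the 1.9 kcal/mol that eight of ten keep; the acetoxy member has the lower barrier at B3LYP-D3(BJ)/def2-SVP and at ωB97M-V/def2-TZVP alike: the order holds.

How often such an estimate holds was counted on some computed cases of the class; for further cases it may hold less often.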